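`c1ccc([C:8]2=[CH:3]CC[CH:5]=[CH:9]2)cc1.N#C[C:4]#[CH:7]`

A phenyl group on C8 and a cyano group on C4 are the substituents at the reacting atoms of `c1ccc([C:8]2=[CH:3]CC[CH:5]=[CH:9]2)cc1.N#C[C:4]#[CH:7]>>N#C[C:4]1=[CH:7][C@@H:3]2CC[C@H:5]1[CH:9]=[C:8]2c1ccccc1`. As drawn, from left to right, this step is a Diels-Alder reaction with an alkyne as the dienophile. The partner `[CH:5]1=[CH:9][C:8](c2ccccc2)=[CH:3]CC1` is a six-membered carbocycle with two double bonds, C8-C3 and C5-C9, linked through the single bond C9-C8. These four carbons make up the diene: C3 and C5 are its ends, each with one hydrogen, and C8 and C9 are its inner carbons. The phenyl group stands on the inner carbon bonded to C3, while C9, the inner carbon bonded to C5, carries hydrogen. The partner `[CH:7]#[C:4]C#N` is a terminal alkyne with the triple bond C4-C7, and C7 carries one hydrogen. The two molecules of the left side become the single molecule `N#C[C:4]1=[CH:7][C@@H:3]2CC[C@H:5]1[CH:9]=[C:8]2c1ccccc1`. Two bonds form and none breaks: the new bonds are C5-C4 and C3-C7. C8-C3 drops to a single bond, C5-C9 drops to a single bond, C9-C8 rises to a double bond, and C4-C7 drops to a double bond. C3 and C5 are bridgeheads in the product, linked by three two-carbon bridges, and the drawing assigns a configuration at each. The phenyl-bearing C8 and the cyano-bearing C4 are bonded to different bridgeheads, C8 to C3 and C4 to C5. A reaction energy here is the product side's energy less the reactant side's, taken between the separate, relaxed molecules of the two sides; energies, geometries and harmonic frequencies alike come from B3LYP-D3(BJ)/def2-SVP, gas phase; throughout this class two molecules become one; each species counts as an ideal gas at 1 atm, 298.15 K. For this step the calculation gives a reaction energy of -56.3 kcal/mol in electronic energy and of -39.2 kcal/mol in free energy: its correction is +17.1 kcal/mol. The entropy term alone comes to +13.5 kcal/mol: the product is one molecule where two moved and turned freely, and that motion is now vibration; zero-point energy and thermal enthalpy make up the other +3.6 kcal/mol of the correction. Over all 22,021 computed steps in which two molecules become one, whatever their class, none larger than 28 non-hydrogen atoms, +18.1 kcal/mol is the median correction, and from +16.1 kcal/mol to +19.7 kcal/mol lie four in five; without a class to go by, the estimate is the electronic reaction energy plus 18.1 kcal/mol, give or take 2.0 kcal/mol. That count is mostly of cycloadditions, though, and a whole class of any kind can lie outside its margin, often at about 15 kcal/mol. Within the class, over 121 counted steps, the correction has its median at +16.6 kcal/mol; +15.6 kcal/mol to +19.0 kcal/mol holds four of five; this step's own correction lies inside that range. The class's rule gives a further step's reaction energy in free energy as its electronic reaction energy plus 16.6 kcal/mol, give or take 2.4 kcal/mol, as far as that range reaches from the median; a margin here is on the correction alone, not on the reaction energy's own accuracy. Worked on this step, the rule by the count of molecules gives -38.2 kcal/mol; computed: -39.2 kcal/mol; 1.0 kcal/mol apart, inside the count's margin of 2.0 kcal/mol. The class's rule yields -56.3 kcal/mol plus 16.6 kcal/mol, that is -39.7 kcal/mol, and leaves 0.5 kcal/mol to the computed -39.2 kcal/mol: inside the class's margin of 2.4 kcal/mol; on this step the class's rule is the closer of the two.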